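Let us start with what the drawing shows. The reactant is `CN[C:4](=O)[C:6](=[O:2])[NH:3]O`. Two carbonyl carbons stand side by side, C4 and C6. C4 carries its own oxygen and the methylamino group. C6 carries O2 and the nitrogen N3, and N3 in turn holds a hydrogen and a hydroxyl group. On the product side we have `[O+:2]#[C-:6]` and `CN[C:4](=O)[NH:3]O`, where C4 is bonded to N3 with no carbon between them.

We can now read off what has to happen. C6 leaves with O2. For that, C6-C4 breaks and N3-C6 breaks. The gap is closed as N3-C4 forms. At the saddle point N3, C4 and C6 make a three-membered ring of reacting atoms, and O2 stands outside that ring on C6. In the drawn structures C6-O2 is a double bond in the reactant and a triple bond, with formal charges on both atoms, in the small product.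

The saddle point and the minima on both sides of it were optimised at B3LYP-D3(BJ)/def2-SVP, and every other level here is a single point on those geometries. We need a convention before any energy goes on the board: unless something else is named, an energy here is an electronic energy at B3LYP-D3(BJ)/def2-SVP in the gas phase, and a barrier is counted from the minimum at the reactant end of the path.

How high is the climb for a step that cuts two bonds at one carbon? For the barrier the geometry's own level yields a barrier in electronic energy above the minimum at the reactant end of the path at B3LYP-D3(BJ)/def2-SVP in the gas phase that comes to 80.5 kcal/mol. And where does the product end of the path lie? There we find a reaction energy of 17.5 kcal/mol in electronic energy between the minima at the two ends of the path at B3LYP-D3(BJ)/def2-SVP in the gas phase.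

What do the other two levels say of the same step? With the next level in place we get a barrier in electronic energy above the minimum at the reactant end of the path at M06-2X/def2-TZVP//B3LYP-D3(BJ)/def2-SVP in the gas phase that comes to 80.5 kcal/mol. As for the shift, set against B3LYP-D3(BJ)/def2-SVP, M06-2X/def2-TZVP//B3LYP-D3(BJ)/def2-SVP moves the barrier, counted from the minimum at the reactant end of the path, by 0.0 kcal/mol, which counts as about the same, both in electronic energy in the gas phase. Between the two ends of the path this level has a reaction energy of 11.0 kcal/mol in electronic energy between the minima at the two ends of the path at M06-2X/def2-TZVP//B3LYP-D3(BJ)/def2-SVP in the gas phase.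

Then the third level. For the climb it returns a barrier in electronic energy above the minimum at the reactant end of the path at ωB97M-V/def2-TZVP//B3LYP-D3(BJ)/def2-SVP in the gas phase that comes to 79.6 kcal/mol. Across the whole step it has a reaction energy of 10.1 kcal/mol in electronic energy between the minima at the two ends of the path at ωB97M-V/def2-TZVP//B3LYP-D3(BJ)/def2-SVP in the gas phase. For the barrier's shift, set against B3LYP-D3(BJ)/def2-SVP, ωB97M-V/def2-TZVP//B3LYP-D3(BJ)/def2-SVP moves the barrier, counted from the minimum at the reactant end of the path, by 0.9 kcal/mol, which counts as about the same, both in electronic energy in the gas phase.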